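In `C[C:8](=[CH2:7])[O:6][CH2:2]/[CH:9]=[CH:3]/c1cccc(F)c1>>C[C:8]([CH2:7][C@H:3](c1cccc(F)c1)[CH:9]=[CH2:2])=[O:6]`, you have two bonds to account for: C7-C3 has to form and O6-C2 has to break. Where do those atoms sit in the reactant? O6 joins C8 to C2. C8 carries a methyl group and the methylene end C7. C2 is joined through C9 to C3, the carbon that bears the fluorinated benzene ring. The drawn double bonds change places as well: C8-O6 rises to a double bond, C2-C9 gains double-bond character, and C7-C8 and C9-C3 each drop to a single bond. You end up with a ketone at C8 and a vinyl group on C3. The step drawn here, read from left to right, is a Claisen-type [3,3]-sigmatropic rearrangement of an allyl vinyl or allyl aryl ether, sulfide or amine.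

Where was the saddle point found? Its geometry was optimised at B3LYP-D3(BJ)/def2-SVP, and so were the minima on both sides. At the saddle point the reacting atoms form a ring of six atoms, a chair: they lie roughly as in the chair form of cyclohexane. Two further levels, B3LYP-D3(BJ)/def2-TZVP and M06-2X/def2-TZVP, are single points on those geometries. So here are your open questions. What does going to each of these levels do to the barrier? How high is the barrier at each one? And what becomes of the reaction energy?

Let us fix the convention before any energy appears: unless something else is named, barriers are counted from the reactant at its lowest located minimum and given in electronic energy, in the gas phase, at B3LYP-D3(BJ)/def2-SVP.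

Start with the change of basis set alone. In the calculation, in electronic energy in the gas phase, the change from B3LYP-D3(BJ)/def2-SVP to B3LYP-D3(BJ)/def2-TZVP//B3LYP-D3(BJ)/def2-SVP lowers the barrier, counted from the reactant at its lowest located minimum, by 1.9 kcal/mol. Now change the functional and the basis set at once, again starting from the geometry's own level. Here, in electronic energy in the gas phase, the change from B3LYP-D3(BJ)/def2-SVP to M06-2X/def2-TZVP//B3LYP-D3(BJ)/def2-SVP raises the barrier, counted from the reactant at its lowest located minimum, by 6.7 kcal/mol.

And the barriers themselves? For this saddle point, the barrier in electronic energy above the reactant at its lowest located minimum in the gas phase, always with the saddle point and the minima on both sides as optimised at B3LYP-D3(BJ)/def2-SVP, comes to 27.5 kcal/mol at B3LYP-D3(BJ)/def2-SVP, 25.6 kcal/mol at B3LYP-D3(BJ)/def2-TZVP and 34.2 kcal/mol at M06-2X/def2-TZVP.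

What about the two ends of the step? For the reactant and the product you get a reaction energy that comes to -14.7 kcal/mol between the reactant and the product, each at its lowest located minimum, in electronic energy at B3LYP-D3(BJ)/def2-SVP in the gas phase. Next in the same order of levels stands a reaction energy that comes to -14.5 kcal/mol between the reactant and the product, each at its lowest located minimum, in electronic energy at B3LYP-D3(BJ)/def2-TZVP//B3LYP-D3(BJ)/def2-SVP in the gas phase. The remaining level gives a reaction energy that comes to -13.8 kcal/mol between the reactant and the product, each at its lowest located minimum, in electronic energy at M06-2X/def2-TZVP//B3LYP-D3(BJ)/def2-SVP in the gas phase.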